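How does this ester come apart, and how high is the barrier on the way?

Look at the step as drawn, with the groups on its reacting atoms in view: `C[CH2:5][CH2:6][O:1][C:9](C)=[O:8]>>C[CH:5]=[CH2:6].C[C:9](=[O:1])[OH:8]`. The step drawn here, read from left to right, is an ester pyrolysis (syn elimination of an acid from a carboxylic or carbonic ester).

The reactant, `C[CH2:5][CH2:6][O:1][C:9](C)=[O:8]`, is propyl acetate. Its oxygen O1 links two parts. On one side stands the acetyl group, whose carbon C9 carries a methyl group and the carbonyl oxygen O8. On the other side stands the propyl chain, joined to O1 through the methylene carbon C6. Next along that chain comes C5, a second methylene carbon. C5 bears the terminal methyl group of the chain and two hydrogens, and one of these, H5, is a reacting atom. C6 bears two hydrogens besides its bonds to C5 and O1. C9 bears no hydrogen at all.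

Six atoms take part: H5, C5, C6, O1, C9 and O8. At the saddle point they form a ring of six atoms. As drawn, H5-C5 breaks, and C6-O1 breaks. Two molecules result from these two breaks. In propene, `[CH2:6]=[CH:5]C`, C5-C6 rises to a double bond, and C5 keeps its methyl group. In acetic acid, `C[C:9](=[O:1])[OH:8]`, H5-O8 forms, O1-C9 rises to a double bond, and C9-O8 drops to a single bond. O1, the link between the two parts of the ester, is now the carbonyl oxygen, and O8 bears the former H5.

In this class one molecule passes through the saddle point; level, geometries and harmonic frequencies: B3LYP-D3(BJ)/def2-SVP, gas phase; both barriers count from the reactant at its lowest located minimum. The energy that vibrations keep at absolute zero, the zero-point energy, differs between starting point and saddle point: that difference is added. This reaction's barrier: 49.2 kcal/mol in electronic energy, 44.4 kcal/mol with zero-point energy; the correction is -4.8 kcal/mol. Over 208 counted reactions of the class: a median of -4.7 kcal/mol, -5.1 kcal/mol to -4.2 kcal/mol for four in five. Among these reactions a correction of -4.7 kcal/mol brought the electronic barrier to the one with zero-point energy, within a margin of 0.5 kcal/mol, in at least four cases in five. For this reaction the median correction gives 44.5 kcal/mol, the computed barrier 44.4 kcal/mol: a gap of 0.1 kcal/mol, inside the margin.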